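I read a scheme the way I read any reaction I plan to run, starting with what hangs on each reacting atom. `Clc1ccc([N:8]=[N+:7]=[N-:2])cc1.C/[CH:9]=[CH:3]\OC(F)(F)F>>C[C@@H:9]1[N:2]=[N:7][N:8](c2ccc(Cl)cc2)[C@@H:3]1OC(F)(F)F` On the nitrogen chain, N8 carries the chlorophenyl ring, N7 stands in the middle and N2 is the bare end. On the alkene, C3 carries the oxygen of the trifluoromethoxy group and C9 carries the methyl group. Two bonds form: N8-C3 joins the nitrogen bearing the ring to the carbon bearing the oxygen, and N2-C9 joins the bare nitrogen to the carbon bearing the methyl group. C3-C9 drops to a single bond, and so does N8-N7. The ring drawn in the product holds five atoms: N8, N7, N2, C9 and C3.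

The step drawn here, read from left to right, is a 1,3-dipolar cycloaddition of an azide to an alkene.

The reacting atoms at the saddle point form a ring of five atoms. That saddle point and the minima on both sides were optimised at B3LYP-D3(BJ)/def2-SVP, and every other level here is a single point on those geometries. How high is the barrier? A paper gives me one number at one level, so what does each other level do to it on these same geometries?

Here the level is B3LYP-D3(BJ)/def2-SVP in the gas phase, energies are told in electronic energy and a barrier is measured from the separated molecules, save where something else is named.

A swap of basis set alone comes first, and in electronic energy in the gas phase, the change from B3LYP-D3(BJ)/def2-SVP to B3LYP-D3(BJ)/6-31G(d)//B3LYP-D3(BJ)/def2-SVP lowers the barrier, counted from the separated molecules, by 1.9 kcal/mol. Next stands a new functional on the geometry's own basis set, and in electronic energy in the gas phase, the change from B3LYP-D3(BJ)/def2-SVP to PBE0-D3(BJ)/def2-SVP//B3LYP-D3(BJ)/def2-SVP moves the barrier, counted from the separated molecules, by 0.2 kcal/mol: the two values count as about the same. Put that same functional on a second basis set, and in electronic energy in the gas phase, the change from B3LYP-D3(BJ)/def2-SVP to PBE0-D3(BJ)/def2-TZVP//B3LYP-D3(BJ)/def2-SVP raises the barrier, counted from the separated molecules, by 3.9 kcal/mol. Then comes a third functional, on the basis set of the first swap, and in electronic energy in the gas phase, the change from B3LYP-D3(BJ)/def2-SVP to M06-2X/6-31G(d)//B3LYP-D3(BJ)/def2-SVP raises the barrier, counted from the separated molecules, by 3.7 kcal/mol. The last level pairs a fourth functional with the second basis set, and in electronic energy in the gas phase, the change from B3LYP-D3(BJ)/def2-SVP to ωB97X-D/def2-TZVP//B3LYP-D3(BJ)/def2-SVP raises the barrier, counted from the separated molecules, by 8.9 kcal/mol.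

Now the barriers themselves, in the same order. In the calculation this saddle point carries a 14.4 kcal/mol barrier in electronic energy above the separated molecules at B3LYP-D3(BJ)/def2-SVP in the gas phase. Beside it stands a 12.5 kcal/mol barrier in electronic energy above the separated molecules at B3LYP-D3(BJ)/6-31G(d)//B3LYP-D3(BJ)/def2-SVP in the gas phase. Next in line comes a 14.6 kcal/mol barrier in electronic energy above the separated molecules at PBE0-D3(BJ)/def2-SVP//B3LYP-D3(BJ)/def2-SVP in the gas phase. Then comes an 18.3 kcal/mol barrier in electronic energy above the separated molecules at PBE0-D3(BJ)/def2-TZVP//B3LYP-D3(BJ)/def2-SVP in the gas phase. After that stands an 18.1 kcal/mol barrier in electronic energy above the separated molecules at M06-2X/6-31G(d)//B3LYP-D3(BJ)/def2-SVP in the gas phase. The last of the six is a 23.3 kcal/mol barrier in electronic energy above the separated molecules at ωB97X-D/def2-TZVP//B3LYP-D3(BJ)/def2-SVP in the gas phase.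

And the whole step, from the two starting molecules to the ring? The calculation has a reaction energy that comes to -30.4 kcal/mol in electronic energy between the separate, relaxed molecules of the two sides at B3LYP-D3(BJ)/def2-SVP in the gas phase. Beside it stands a reaction energy that comes to -32.6 kcal/mol in electronic energy between the separate, relaxed molecules of the two sides at B3LYP-D3(BJ)/6-31G(d)//B3LYP-D3(BJ)/def2-SVP in the gas phase. Next in line comes a reaction energy that comes to -37.3 kcal/mol in electronic energy between the separate, relaxed molecules of the two sides at PBE0-D3(BJ)/def2-SVP//B3LYP-D3(BJ)/def2-SVP in the gas phase. Then comes a reaction energy that comes to -31.4 kcal/mol in electronic energy between the separate, relaxed molecules of the two sides at PBE0-D3(BJ)/def2-TZVP//B3LYP-D3(BJ)/def2-SVP in the gas phase. After that stands a reaction energy that comes to -37.8 kcal/mol in electronic energy between the separate, relaxed molecules of the two sides at M06-2X/6-31G(d)//B3LYP-D3(BJ)/def2-SVP in the gas phase. The last of the six is a reaction energy that comes to -29.6 kcal/mol in electronic energy between the separate, relaxed molecules of the two sides at ωB97X-D/def2-TZVP//B3LYP-D3(BJ)/def2-SVP in the gas phase.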